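The forecaster thought first of the two bare methylene ends on one nitrogen, and it judged that such a molecule should be a very reactive partner and a strong donor. The step on the page is this: `C[N+:2](=[CH2:6])[CH2-:9].C[C:5]#[C:7]c1ccc(Br)cc1>>C[N:2]1[CH2:6][C:5](C)=[C:7](c2ccc(Br)cc2)[CH2:9]1`. The step drawn here, read from left to right, is a 1,3-dipolar cycloaddition of an azomethine ylide to an alkyne. Partner A is `[CH2:6]=[N+:2]([CH2-:9])C`, which bears N2, C6 and C9, and partner B is `C[C:5]#[C:7]c1ccc(Br)cc1`, which bears C5 and C7.

Reading the drawing carbon by carbon, N2 carries a methyl group and the two methylene carbons C6 and C9. Partner A has no substituent on either carbon end, and its two ends look alike as drawn. Partner B is an internal alkyne. C5 carries a methyl group, and C7 carries a benzene ring with a bromine on the ring carbon opposite the point of attachment. C6-C5 forms and C9-C7 forms, so a five-membered ring closes through N2. In the product, C5-C7 is a double bond inside that ring and C6-N2 is a single bond. The methyl groups and the bromoaryl ring come through the step untouched.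

The forecaster reasoned that an internal alkyne should be a poor partner, since nothing strongly withdrawing sits on it. It expected the aryl ring to give some conjugative help and the methyl group none. The forecaster concluded that the climb should be greater than for a strongly activated alkyne, but that it should stay within reach with so strong a donor on the other side. The two forming bonds were expected to differ. The forecaster thought that the aryl group on C7 should help any radical or anionic character growing there. It expected C9-C7 to be the shorter of the two and C6-C5 to be the longer. The forecaster reasoned that two new bonds and a new ring should release a great deal of energy, so it expected an early transition state.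

Now to the calculation. Energies are given in free energy (harmonic, 1 M) at ωB97M-V/def2-TZVP//B3LYP-D3(BJ)/def2-SVP in the gas phase and a barrier is counted from the complex of the two partners, unless something else is named. The frontier orbitals open the comparison, with the HOMO of partner A at -4.2 eV at B3LYP-D3(BJ)/def2-SVP and the LUMO of partner A at 0.0 eV at B3LYP-D3(BJ)/def2-SVP. Across from them stand the HOMO of partner B at -6.2 eV at B3LYP-D3(BJ)/def2-SVP and the LUMO of partner B at -1.2 eV at B3LYP-D3(BJ)/def2-SVP. The gap from the HOMO of partner B to the LUMO of partner A at B3LYP-D3(BJ)/def2-SVP, 6.2 eV, is larger than the gap from the HOMO of partner A to the LUMO of partner B at B3LYP-D3(BJ)/def2-SVP, 3.0 eV.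

Next comes the path itself. The saddle point has a single imaginary frequency of 244i cm-1. Along the path the bonds change in one stage.

What do the surroundings do to the climb? At B3LYP-D3(BJ)/def2-SVP, in electronic energy, the SMD (solvation model based on density) continuum model of acetonitrile in place of the gas phase moves the barrier, counted from the complex of the two partners, by 0.5 kcal/mol: the two values count as about the same. Toluene is the other medium tried: at B3LYP-D3(BJ)/def2-SVP, in electronic energy, the SMD (solvation model based on density) continuum model of toluene in place of the gas phase moves the barrier, counted from the complex of the two partners, by 0.3 kcal/mol: the two values count as about the same.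

How high is the climb itself? One set of structures, the saddle point and the minima on both sides as optimised at B3LYP-D3(BJ)/def2-SVP, gives a barrier in free energy (harmonic, 1 M) above the complex of the two partners in the gas phase of 8.2 kcal/mol at B3LYP-D3(BJ)/def2-SVP, 9.3 kcal/mol at B3LYP-D3(BJ)/def2-TZVP, 6.9 kcal/mol at PBE0-D3(BJ)/def2-SVP, 9.8 kcal/mol at ωB97X-D/def2-SVP and 9.5 kcal/mol at ωB97M-V/def2-TZVP. The blind forecast of 16.0 kcal/mol for the barrier in free energy (harmonic, 1 M) above the complex of the two partners at ωB97M-V/def2-TZVP//B3LYP-D3(BJ)/def2-SVP in the gas phase lies 6.5 kcal/mol over the calculated value. The step as a whole has a reaction energy that comes to -71.1 kcal/mol in free energy (harmonic, 1 M) between the minima at the two ends of the path at ωB97M-V/def2-TZVP//B3LYP-D3(BJ)/def2-SVP in the gas phase.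

What does the saddle point look like? The optimised structure has C6-C5 at 2.43 Å at the transition state. The forecast of 2.45 Å for C6-C5 is 0.02 Å longer than the calculated value and counts as a hit. The other forming bond stands at C9-C7 at 2.62 Å. The forecast of 2.25 Å for C9-C7 is 0.37 Å shorter than the calculated value. The guess that C9-C7 would be the shorter of the two forming bonds does not hold. The product ring has C6-C5 at 1.51 Å at the product end of the path and C9-C7 at 1.51 Å. In the motion across the saddle point, C6-C5 makes up 68% of the stretching of the two forming bonds in the imaginary mode, and C9-C7 makes up 32% of the stretching of the two forming bonds in the imaginary mode.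

Now for the electrons. By bond order is meant the Wiberg bond order in the IAO basis, by charge the IAO charge, at B3LYP-D3(BJ)/def2-SVP. The new bonds stand at C6-C5 with a bond order of 0.22 at the transition state and C9-C7 with a bond order of 0.15. The bonds already present in the partners come in as C6-N2 with a bond order of 1.32, C5-C7 with a bond order of 2.52 and N2-C9 with a bond order of 1.39.

Which way does charge move between the two molecules? In the calculation, partner A has given up 0.18 e of charge at the transition state, and partner B has taken up 0.18 e of charge at the transition state.

How far have the new bonds come at the saddle point? C6-C5 has made 22% of its change in bond order at the transition state, and C9-C7 has made 15% of its change in bond order. On average the two forming bonds stand at 18% of their change in bond order. The blind forecast that the transition state would be early holds: the transition state is early.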